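Hydrogen member: `[CH2:7]=[N+:3]=[N-:4].Clc1cccc(C[C:5]#[CH:8])c1>>Clc1cccc(C[C:5]2=[CH:8][N:4]=[N:3][CH2:7]2)c1`

Methyl member: `C[CH:7]=[N+:3]=[N-:4].Clc1cccc(C[C:5]#[CH:8])c1>>C[C@@H:7]1[N:3]=[N:4][CH:8]=[C:5]1Cc1cccc(Cl)c1`

The pair shown is made of two reactions of a single class: each time, from left to right as drawn, a 1,3-dipolar cycloaddition of a diazo compound to an alkyne.

Same in both: the alkyne on the left-hand side, with a terminal C5-C8 triple bond, a hydrogen on C8, and on C5 a methylene link to a meta-chlorophenyl ring. Its partner on the left-hand side is a diazo compound, with C7 double-bonded to N3, N3 double-bonded to N4, a formal plus charge on N3 and a formal minus charge on N4. The right-hand side of each reaction is one molecule, carrying a five-membered ring of C5, C8, N4, N3 and C7, with the formal charges gone. Two bonds form in both members: C7-C5 and N4-C8. No connection between atoms is gone. C7-N3 drops to a single bond. C5-C8 drops to a double bond. The one changed group is on C7. In the hydrogen member, C7 bears two hydrogens on the left-hand side and the same two in the ring on the right-hand side. In the methyl member, a methyl group takes the place of one of them. That methyl group sits on C7 on both sides, directly on an atom whose bonds change.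

Reactants and products keep the structures optimised at B3LYP-D3(BJ)/def2-SVP, at whichever level their energy is computed; both reaction energies are defined alike: the difference between the separate, relaxed molecules of the two sides, with the left-hand side subtracted; a difference of 1.0 kcal/mol or less is too close to call; above that, the lower reaction energy is the more negative or less positive one; gas phase and electronic energy are common to the four reaction energies.

At B3LYP/def2-SVP the hydrogen member shows a reaction energy of -49.6 kcal/mol, the methyl member one of -49.6 kcal/mol: to the tenth the two values agree, too close to call.

Taken at B3LYP-D3(BJ)/def2-SVP, the reaction energy is -55.1 kcal/mol in the hydrogen member's case and -57.0 kcal/mol in the methyl member's; the methyl member's reaction energy is the lower of the two, by 1.9 kcal/mol.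

The difference, the methyl member's reaction energy less the hydrogen member's, is what a formal exchange would cost or give: the methyl member's reaction forwards together with the hydrogen member's backwards.

Putting B3LYP-D3(BJ)/def2-SVP in place of B3LYP/def2-SVP shifts the hydrogen member's reaction energy by -5.5 kcal/mol and the methyl member's by -7.4 kcal/mol; with its sign, the difference is 0.0 kcal/mol before and -1.9 kcal/mol after the change, 1.9 kcal/mol apart.

In this class, where 566 pairs of 491 reactions are counted, the median shift of a reaction energy is 6.8 kcal/mol in size, the median change of a difference 0.8 kcal/mol; eight in ten differences change by 1.6 kcal/mol or less; for the 415 pairs that can be ranked at B3LYP/def2-SVP, the ranking at B3LYP-D3(BJ)/def2-SVP is the same in 372, reversed in 7 and too close to call in 36; this pair was itself counted for the class.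

For a pair of the class that was not counted, estimate the difference at B3LYP-D3(BJ)/def2-SVP by the one at B3LYP/def2-SVP; eight times out of ten the two lie within 1.6 kcal/mol; in 372 of the 415 ranked pairs the lower member stays the same; for a single reaction energy the median shift is 6.8 kcal/mol: at least twice a difference's 0.8 kcal/mol; the counts compare one setting with the other and give no verdict on either level.

Held against that rule, this pair's difference changes by 1.9 kcal/mol, outside the rule's 1.6 kcal/mol; no ranking can be given at B3LYP/def2-SVP; at B3LYP-D3(BJ)/def2-SVP the methyl member is the lower.

How often such an estimate holds was counted on some computed cases of the class; for further cases it may hold less often.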